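A: How high is the barrier in this step?

B: Take the drawing first. `[Au+:5]<-1(<-[C:3]2N(CCN2c2c(cc(C)cc2C)C)c2c(cc(cc2C)C)C)<-[C:1](c2c([NH2:2])ccc(c2)CNc2c3c(ncn2)cc(N)nc3)#[C:4]1C>>[Au:5]([C:1]1=[C:4]([NH2+:2]c2c1cc(cc2)CNc1ncnc2cc(ncc21)N)C)<-[C:3]1N(CCN1c1c(C)cc(cc1C)C)c1c(C)cc(C)cc1C`

A: What does the metal carry?

B: At the start Au5 carries a dimesityl imidazolidinylidene carbene. Au5 also holds the alkyne through C1 and C4. C4 carries a methyl group, C1 sits on a benzene ring, and the ring atom next to that one bears the amino nitrogen N2.

A: And what happens?

B: What happens here is the closure of a five-membered ring by a neighbouring heteroatom on a gold-bound alkyne. As the drawing has it, C4-N2 forms, and Au5-C4 breaks.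

A: And the method?

B: Energies and geometries come from a neural network potential, OrbMol v2. The system bears one positive charge, with no counterion.

B: The forecaster saw the drawing, the kind of step, the method and a note on the starting form, but no number. The forecaster took the saturated carbene as a strong donor that left the gold cation soft and moderately electrophilic, with the mesityl groups too remote from the ring-closing site to matter. The forecaster reasoned that N2 had to reach C4 in an endo closure, and that the rigid aryl tether forced an awkward approach and a strong bend in the alkyne. It judged that the methyl on C4 added a little hindrance yet helped to carry positive charge, which favoured gold slipping towards C1, and that the aniline nitrogen stayed a decent nucleophile, all of which pointed to a moderate barrier. In the product a firm gold-carbon bond at C1 and a new carbon-nitrogen bond replaced the alkyne, but the charge now sat on an ammonium-like nitrogen with no aromatic gain and nothing around to stabilise it, so the forecaster looked for only a modest descent. The saddle point seemed moderately early, with the new bond still well above its finished length and gold already slipped towards C1.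

A: And the calculation?

B: OrbMol v2 approximates ωB97M-V/def2-TZVPD; a small network taught at that level on like steps corrected the electronic energies. The electronic energies hold no zero-point energy. Energies are gas-phase electronic energy, measured from the starting minimum. The step climbs over a 13.5 kcal/mol barrier. The barrier rests on one initial conformer. The step ends 5.7 kcal/mol below its start. The profile also holds a barrier that comes to 19.2 kcal/mol for the way back. Only this one step of the cycle was calculated.

A: How did the forecast do on the energies?

B: On the barrier the forecaster said 14.0 kcal/mol, which is 0.5 kcal/mol too high. On end minus start the forecaster gave -8.0 kcal/mol, which is 2.3 kcal/mol too low.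

A: And on the bonds in play?

B: At the saddle point C4-N2 is 2.29 Å, in the second minimum 1.52 Å. The forecast of 2.00 Å for C4-N2 in the transition structure lay 0.29 Å too short. In the first minimum Au5-C4 is 2.24 Å, at the saddle point 2.70 Å, in the second minimum 3.05 Å. For Au5-C4 in the transition structure the guess, 2.70 Å, equals what was computed.

A: And the rest of the gold and the alkyne?

B: Au5-C1 stands at 2.08 Å in the transition structure, against 2.24 Å in the first minimum and 2.04 Å in the second minimum. At the saddle point C1-C4 comes to 1.26 Å; it is 1.23 Å in the first minimum and 1.33 Å in the second minimum. The angle Au5-C1-C4 goes from 74° through 105° at the saddle to 128°. Au5-C3 stands at 2.03 Å at the saddle point, against 2.04 Å in the first minimum and 2.04 Å in the second minimum. The angle C3-Au5-C1 is 179° both at the transition state and in the second minimum.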